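`CC(C)/[CH:4]=[S+:1]/[O-:5].CC(C)(C)[C:9]#[CH:6]`

Student: What happens to this reaction when the tert-butyl group on the alkyne is replaced by a 3,5-difluorophenyl group?

Tutor: Begin with the ring of five atoms in which the bonds change: S1, C4, C9, C6 and O5. In `CC(C)/[CH:4]=[S+:1]/[O-:5]`, C4 is doubly bonded to S1, and S1 carries O5 with its negative formal charge. The alkyne offers C9 and C6, joined by a triple bond, and C6 bears a hydrogen. Two bonds form, C4-C9 and O5-C6, and they close the ring. C4-S1 drops to a single bond, and C9-C6 ends as the double bond of the ring in the product.

Now the one change. The group on C9 is tert-butyl in `[CH:6]#[C:9]C(C)(C)C` and 3,5-difluorophenyl in `[CH:6]#[C:9]c1cc(F)cc(F)c1`; everything else stays as it was. C9 gains a bond in this reaction: the change sits directly on a reacting atom, and C6 is its neighbour. Several questions are open. How high is the barrier for each member? How far has each new bond come at the transition state? What charge does C6 carry there?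

Take the barrier. Barriers are counted from the separated molecules; unless something else is named they are given in electronic energy, in the gas phase, at ωB97M-V/def2-TZVP//B3LYP-D3(BJ)/def2-SVP. Across the pair, from the tert-butyl member to the 3,5-difluorophenyl member the barrier in electronic energy above the separated molecules at ωB97M-V/def2-TZVP//B3LYP-D3(BJ)/def2-SVP in the gas phase goes down by 5.6 kcal/mol, from 25.9 kcal/mol to 20.3 kcal/mol.

Now look inside each transition state. Bond orders are Wiberg bond orders in the IAO basis and charges are IAO charges, at B3LYP-D3(BJ)/def2-SVP. Begin with C4-C9, the new bond at the atom that carries the group. In the calculation, C4-C9 has made 31% of its change in bond order at the transition state of the tert-butyl member, and C4-C9 has made 26% of its change in bond order at the transition state of the 3,5-difluorophenyl member. The other new bond is O5-C6. O5-C6 and C4-C9 are about equally far along at the transition state of the tert-butyl member. Set side by side, the two members are about the same in the share of its change in bond order that O5-C6 has made and the charge on C9, all at the transition state. The transition state is early in both members.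

C4 and O5 hold charge as well: the optimised structure has -0.28 e on C4 at the transition state of the tert-butyl member and -0.68 e on O5. The other member has -0.26 e on C4 at the transition state of the 3,5-difluorophenyl member and -0.66 e on O5.

Where does each reaction end? The reaction energy in electronic energy between the separate, relaxed molecules of the two sides at ωB97M-V/def2-TZVP//B3LYP-D3(BJ)/def2-SVP in the gas phase for the 3,5-difluorophenyl member, -53.4 kcal/mol, is lower than that for the tert-butyl member, -49.6 kcal/mol. For the same pair, the barrier in electronic energy above the separated molecules at B3LYP-D3(BJ)/def2-SVP in the gas phase for the tert-butyl member, 14.9 kcal/mol, is higher than that for the 3,5-difluorophenyl member, 8.9 kcal/mol.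

Now back to C6, the neighbour of the changed position. The charge on C6 at the transition state of the 3,5-difluorophenyl member, -0.09 e, is more positive than that at the transition state of the tert-butyl member, -0.13 e. Does the charge on C6 go along with the barrier here?

In this pair the lower barrier in electronic energy above the separated molecules at ωB97M-V/def2-TZVP//B3LYP-D3(BJ)/def2-SVP in the gas phase goes with the less negative charge on C6 at the transition state.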